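Two molecules stand on the left of `Clc1ccc[n:8]c1.C[C:9]1(C(F)(F)F)[O:3][O:2]1>>Clc1ccc[n+:8]([O-:3])c1.C[C:9](C(F)(F)F)=[O:2]`: one has a chlorine on its ring, and the other has a methyl group and a trifluoromethyl group on C9. As drawn, from left to right, this step is an oxidation of a pyridine at nitrogen to its N-oxide by a dioxirane.

What surrounds the nitrogen? The pyridine is a six-membered ring with one nitrogen, N8. N8 carries no substituent, and its two neighbours are ring carbons, each bearing a hydrogen. The ring carbon that bears the chlorine lies two bonds from N8.

What surrounds the oxygens of the dioxirane? Its three-membered ring holds C9, O2 and O3: O2 and O3 are bonded to each other, and each is bonded to C9. C9 has no hydrogen, and its two remaining bonds go to the methyl group and to the carbon of the trifluoromethyl group.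

Which bonds change? The labels place O3 on the nitrogen in the product, so N8-O3 forms. O3 loses both of its ring bonds: O3-O2 breaks and O3-C9 breaks. O2-C9 rises to a double bond.

What is new in the products? The three-membered ring is gone. One product has O3 as a substituent on N8, with a formal positive charge on N8 and a formal negative charge on O3. The other is a ketone, with a carbonyl group made of C9 and O2.

In this class two molecules meet at the saddle point; its barriers here are measured from the separated molecules, at B3LYP-D3(BJ)/def2-SVP, on that level's own geometries and harmonic frequencies, each gas ideal at 1 atm, 298.15 K. From electronic to Gibbs free energy a barrier adds three changes: zero-point energy, thermal enthalpy, and entropy times minus the temperature. In electronic energy the barrier is 3.4 kcal/mol, in free energy 15.8 kcal/mol: this step's correction comes to +12.4 kcal/mol. By itself the entropy term is +12.3 kcal/mol: two molecules that moved freely are one unit at the saddle point, and that motion is now vibration. The median of the corrections over 33 counted steps of this class is +11.9 kcal/mol; between +9.9 kcal/mol and +12.5 kcal/mol lie four of five; the step told here lies inside that range. With only the electronic barrier of a further step in hand: add 11.9 kcal/mol, keep 2.0 kcal/mol as margin; at least four of five counted steps lay inside. On this step the rule predicts 15.3 kcal/mol, the calculation finds 15.8 kcal/mol, 0.5 kcal/mol away, inside the margin.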